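`CO[C@@:4]1(C(C)C)[CH:9]=[CH:2][C:3]1=O>>CO/[C:4](C(C)C)=[CH:9]\[CH:2]=[C:3]=O`

`CO[C@@:4]1(C2CC2)[CH:9]=[CH:2][C:3]1=O>>CO/[C:4](C1CC1)=[CH:9]\[CH:2]=[C:3]=O`

As drawn, from left to right, either reaction is an electrocyclic ring opening of a cyclobutenone to a vinylketene.

The single change between the two structures is the alkyl group on C4: the isopropyl member carries an isopropyl group there, the cyclopropyl member a cyclopropyl group. Everything else in the two reactants is alike. Each contains a four-membered ring of C3, C4, C9 and C2, in which C3 is a ketone carbon bearing the carbonyl oxygen, C9 and C2 are joined by a carbon-carbon double bond, and C4 is a saturated ring carbon that also bears a methoxy group. In both reactions C3-C4 breaks, which opens the ring, and no new bond forms between separate atoms. C3-C2 rises to a double bond, C9-C4 rises to a double bond, and C2-C9 drops to a single bond. The carbonyl oxygen stays on C3. The varied group sits directly on an atom of the breaking bond: C4 is one end of C3-C4, and it keeps both the methoxy group and the varied group. Each product is an open chain. At one end, C3 is the middle carbon of a ketene unit, doubly bonded to C2 and to oxygen; at the other, C4 is an alkene carbon bearing the methoxy group and the varied group.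

The two barriers have one kind of zero: the reactant at its lowest located minimum; which barrier is the lower is said only for gaps over 1.0 kcal/mol; the barriers are told in electronic energy, all of them at B3LYP-D3(BJ)/def2-SVP; one set of geometries, from the gas phase, serves both media. The isopropyl member comes to a barrier of 32.1 kcal/mol in the gas phase, the cyclopropyl member to one of 30.0 kcal/mol: the two lie 2.1 kcal/mol apart, and the cyclopropyl member has the lower barrier. In a conductor-like polarizable continuum model of toluene one finds a barrier of 32.5 kcal/mol for the isopropyl member and of 30.5 kcal/mol for the cyclopropyl member; the cyclopropyl member's is the lower by 2.0 kcal/mol. The change from the gas phase to the conductor-like model of toluene moves the isopropyl member's barrier by +0.4 kcal/mol and the cyclopropyl member's by +0.5 kcal/mol; with its sign, as the cyclopropyl member's barrier less the isopropyl member's, the gap reads -2.1 kcal/mol and then -2.0 kcal/mol: a move of 0.1 kcal/mol. Taking the counted pairs of the class together, 350 pairs of 307 reactions, a gap moves by 0.2 kcal/mol in the median where a barrier moves by 0.8 kcal/mol (sizes alone), and by 0.4 kcal/mol or less in eight pairs of ten; counted over the 237 pairs whose gap is called in the gas phase: the same order in the conductor-like model of toluene in 224, the other order in none, too close to call in 13; this pair is one of those counted. If a further pair of this class is in question, carry the gap over from the gas phase to the conductor-like model of toluene unchanged and allow 0.4 kcal/mol, which covers eight cases of ten; a single barrier is another matter: its median move, 0.8 kcal/mol, is at least twice the gap's, 0.2 kcal/mol; these numbers are on the change of medium alone, not on how true the continuum model is. This pair's own move of the gap, 0.1 kcal/mol, lies within the 0.4 kcal/mol of eight in ten; the cyclopropyl member has the lower barrier in the gas phase and in the conductor-like model of toluene alike: the order holds.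

How often such an estimate holds was counted on some computed cases of the class; for further cases it may hold less often.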